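What happens to this sulfur compound with the allyl-type group on sulfur, and how high is the barrier of the step?

Let's take it patiently, beginning with the groups on the reacting atoms, read off the reaction as drawn: `CC(=O)[N:1]=[S@:8](c1ccoc1)[CH2:4][C:6](C)=[CH2:3]>>CC(=O)[N:1]([CH2:3][C:6](C)=[CH2:4])[S:8]c1ccoc1`.

As drawn, from left to right, this step is a [2,3] rearrangement of an allyl sulfilimine to an N-allyl sulfenamide.

The sulfur S8 carries three groups: the furan ring, bound through one of its ring carbons, the nitrogen N1 and the methylene carbon C4. N1 bears an acetyl group and is drawn with a double bond to S8. C4 is joined to C6, and C6 bears a methyl group and a double bond to the methylene end C3. The reacting atoms run in one chain, N1, S8, C4, C6, C3, with N1 and C3 at its two ends. Across this chain, the C4-S8 bond breaks and the new C3-N1 bond forms. C3-C6 drops to a single bond, and C6-C4 rises to a double bond. In the product `[CH2:4]=[C:6](C)[CH2:3][N:1]([S:8]c1ccoc1)C(C)=O`, N1 now bears the acetyl group, S8 and C3, S8 is joined to N1 by a single bond, and C4 is the methylene end of the new double bond.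

Barriers from the reactant at its lowest located minimum, in electronic energy, in the gas phase, on geometries optimised at B3LYP-D3(BJ)/def2-SVP. Between B3LYP-D3(BJ)/def2-SVP and ωB97M-V/def2-TZVP this step's barrier moves by +10.4 kcal/mol: from 16.3 kcal/mol to 26.7 kcal/mol. Computed alike, 70 steps of its class show a median move of +10.6 kcal/mol; eight of ten moves range from +9.0 kcal/mol to +12.0 kcal/mol: this step lies inside that span. On a next step computed alike the B3LYP-D3(BJ)/def2-SVP barrier and the class's median together estimate the barrier that ωB97M-V/def2-TZVP would give, allowance 1.6 kcal/mol: in the class itself that held for eight of ten or more of the steps. Before anything is added, this step's two barriers stand 10.4 kcal/mol apart; the sum with the median is 26.9 kcal/mol, 0.2 kcal/mol the distance left: within the allowance. This step is one of the 70 steps counted.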